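How far can a class's median stand in for one of its members? Let us try it on one case, and let us start where you start with a new reaction, at the drawings.

The reactant is `C[N:1](C)[C@H:4](N)[CH2:5][O:6]N` and the product is `C[N:1](C)[CH2:5][C@H:4](N)[O:6]N`. Look at what sits where. In the reactant the dimethylamino nitrogen N1 is bonded to C4, the carbon that also carries an amino group, and the oxygen O6 is bonded to the methylene carbon C5. In the product the two have changed places. C5-N1 forms and C4-O6 forms. C5-O6 breaks and C4-N1 breaks. C4 and C5 stay joined, so the reacting atoms N1, C4, C5 and O6 close a ring of four atoms at the transition state.

What makes this reaction one of a class, and over what are the class's numbers counted? The class is defined by the bonds that form and break (C5-N1 and C4-O6 form, and C5-O6 and C4-N1 break), by one reactant molecule and by the RGD1 data set, computed anew at B3LYP-D3(BJ)/def2-SVP; nothing else is shared by rule. The numbers of the class are counted over the 52 reactions of this class from the RGD1 data set that we have computed anew, each with a path of our own that joins its two ends.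

Before you lean on such a card, ask how close it comes for its own members. For that you need a convention for the energies: unless something else is named, an energy here is an electronic energy at ωB97M-V/def2-TZVP on geometries from B3LYP-D3(BJ)/def2-SVP in the gas phase, and a barrier is counted from the minimum at the reactant end of the path. Tested in this way, the card shows a mean absolute error of 4.8 kcal/mol for the card's own estimate of the barrier in electronic energy (the median of the other members), each member left out in turn.

Now the anchor itself. The card has a median barrier of the class of 80.5 kcal/mol in electronic energy above the minimum at the reactant end of the path. Toward the upper end of the spread it has a 90th-percentile barrier of the class of 88.6 kcal/mol.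

What does the card say for our molecule, and how did that turn out? Here the class card's estimate of 80.6 kcal/mol for the barrier in electronic energy above the minimum at the reactant end of the path at ωB97M-V/def2-TZVP//B3LYP-D3(BJ)/def2-SVP in the gas phase, made without this reaction, came out 4.8 kcal/mol too high.

The path computed for this reaction itself has a barrier of 75.8 kcal/mol in electronic energy above the minimum at the reactant end of the path at ωB97M-V/def2-TZVP//B3LYP-D3(BJ)/def2-SVP in the gas phase. Between its two ends you find a reaction energy of -5.3 kcal/mol in electronic energy between the minima at the two ends of the path at ωB97M-V/def2-TZVP//B3LYP-D3(BJ)/def2-SVP in the gas phase.

Can the same card place the four atoms at the saddle point? Take the bonds one at a time, and keep this reaction's own lengths in view: the optimised saddle point has 1.70 Å for C5-N1 and 2.43 Å for C4-O6 and 2.07 Å for C5-O6 and 1.83 Å for C4-N1 at the transition state.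

For the new bond to nitrogen, the class card's estimate of 1.69 Å for C5-N1 at the transition state, made without this reaction, came out 0.01 Å too short. For the new bond to oxygen, the class card's estimate of 2.27 Å for C4-O6 at the transition state, made without this reaction, came out 0.16 Å too short. How wide is the class's spread for the breaking bond to oxygen? It runs from a 10th-percentile C5-O6 length of 1.88 Å at the transition states of the class to a 90th-percentile C5-O6 length of 2.44 Å. For our case, the class card's estimate of 2.32 Å for C5-O6 at the transition state, made without this reaction, came out 0.25 Å too long. For the breaking bond to nitrogen, the class card's estimate of 1.68 Å for C4-N1 at the transition state, made without this reaction, came out 0.15 Å too short.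

Which of the two bonds to oxygen is the longer one at this saddle point? In the optimised geometry, C4-O6 at the transition state, 2.43 Å, is longer than C5-O6, 2.07 Å.

A length is one thing, the progress of a bond another, and for the second you need to know that by bond order is meant the Wiberg bond order in the IAO basis, at B3LYP-D3(BJ)/def2-SVP. Where along the path does the saddle point lie? By that reckoning this is a central transition state. And how do the bonds stand relative to one another? On the nitrogen side, C5-N1 is further along than C4-O6 at the transition state. Among the bonds at C4, C4-N1 is further along than C4-O6 at the transition state. Between the two breaking bonds, C5-O6 is further along than C4-N1 at the transition state.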